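I start with the ring of five atoms in which the bonds change, and I read it off `C[C:4]#[N+:7][O-:3].C[C:6](C)=[N:9]CC#N>>C[C:4]1=[N:7][O:3][C:6](C)(C)[N:9]1CC#N`. C4, N7 and O3 come from the one molecule, C6 and N9 from the other. Two bonds form: C4-N9 and O3-C6. N9-C6 drops to a single bond. C4-N7 is drawn triple on the left and double on the right. N7 carries a formal plus charge and O3 a formal minus charge on the left, and both charges are gone on the right. C4 bears a methyl group, C6 bears two, and N9 bears a methylene with a cyano group. The step drawn here, read from left to right, is a 1,3-dipolar cycloaddition of a nitrile oxide to an imine.

Now the open questions. How high is the barrier of this one saddle point? Does it stay one number, or does it move with the kind of energy I quote?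

I fix the convention. Energies are given in electronic energy at ωB97M-V/def2-TZVP//B3LYP-D3(BJ)/def2-SVP in the gas phase, unless something else is named, and a barrier is counted from the separated molecules.

I begin with the bare saddle point, and the calculation gives a barrier of 11.6 kcal/mol in electronic energy above the separated molecules at ωB97M-V/def2-TZVP//B3LYP-D3(BJ)/def2-SVP in the gas phase.

Zero-point energy is my next stop, with a barrier of 12.6 kcal/mol in electronic energy with zero-point energy above the separated molecules at ωB97M-V/def2-TZVP//B3LYP-D3(BJ)/def2-SVP in the gas phase. Going from electronic energy to electronic energy with zero-point energy at B3LYP-D3(BJ)/def2-SVP in the gas phase moves the barrier, counted from the separated molecules, by 1.0 kcal/mol, which counts as about the same.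

Enthalpy comes next, and I write down a barrier of 12.0 kcal/mol in enthalpy above the separated molecules at ωB97M-V/def2-TZVP//B3LYP-D3(BJ)/def2-SVP in the gas phase. Going from electronic energy to enthalpy at B3LYP-D3(BJ)/def2-SVP in the gas phase moves the barrier, counted from the separated molecules, by 0.4 kcal/mol, which counts as about the same.

Then I turn to free energy, where the step has a barrier of 24.7 kcal/mol in free energy (harmonic, 1 atm) above the separated molecules at ωB97M-V/def2-TZVP//B3LYP-D3(BJ)/def2-SVP in the gas phase. Going from electronic energy to free energy (harmonic, 1 atm) at B3LYP-D3(BJ)/def2-SVP in the gas phase raises the barrier, counted from the separated molecules, by 13.1 kcal/mol.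

One term needs a definition. The treatment of low modes after Grimme places each vibration's entropy between that of a harmonic oscillator and that of a free rotor, nearer the rotor the softer the vibration, and it keeps zero-point energy and enthalpy harmonic.

With that treatment I note a barrier of 25.0 kcal/mol in free energy (low modes after Grimme, 1 atm) above the separated molecules at ωB97M-V/def2-TZVP//B3LYP-D3(BJ)/def2-SVP in the gas phase. Going from electronic energy to free energy (low modes after Grimme, 1 atm) at B3LYP-D3(BJ)/def2-SVP in the gas phase raises the barrier, counted from the separated molecules, by 13.4 kcal/mol.

The standard state is my last switch. The harmonic treatment now gives a barrier of 22.8 kcal/mol in free energy (harmonic, 1 M) above the separated molecules at ωB97M-V/def2-TZVP//B3LYP-D3(BJ)/def2-SVP in the gas phase. Going from electronic energy to free energy (harmonic, 1 M) at B3LYP-D3(BJ)/def2-SVP in the gas phase raises the barrier, counted from the separated molecules, by 11.2 kcal/mol.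

The low-mode treatment now gives a barrier of 23.1 kcal/mol in free energy (low modes after Grimme, 1 M) above the separated molecules at ωB97M-V/def2-TZVP//B3LYP-D3(BJ)/def2-SVP in the gas phase. Going from electronic energy to free energy (low modes after Grimme, 1 M) at B3LYP-D3(BJ)/def2-SVP in the gas phase raises the barrier, counted from the separated molecules, by 11.5 kcal/mol.

Now to where the step leads. The path ends with a reaction energy of -37.5 kcal/mol in electronic energy between the minima at the two ends of the path at ωB97M-V/def2-TZVP//B3LYP-D3(BJ)/def2-SVP in the gas phase. The geometry level gives a reaction energy of -30.5 kcal/mol in electronic energy between the minima at the two ends of the path at B3LYP-D3(BJ)/def2-SVP in the gas phase.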